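How far along its path does the saddle point of this step lie, and how does it compare with other steps of its kind: `C[Si:6](C)(C)[C:9](c1ccoc1)=[O:3]>>C[Si:6](C)(C)[O:3][C:9]c1ccoc1`?

Si6-O3 is the new bond that forms, Si6-C9 is the bond that breaks, and C9-O3 drops to a single bond. Those three are all the bonds that change, and every other bond in the drawing stands on both sides. As drawn, from left to right, this step is a 1,2-shift of silicon from carbon to oxygen in an acylsilane.

Let us read the left side atom by atom, `C[Si:6](C)(C)[C:9](c1ccoc1)=[O:3]`. Si6 carries three methyl groups, and C9 is its fourth partner. C9 carries Si6, the doubly bonded O3 and a carbon of the furan ring. O3 has C9 as its one neighbour.

The furan ring is a five-membered ring of four carbons and one oxygen. Going round from the point of attachment, one ring carbon stands between that point and the ring oxygen on one side, and two ring carbons stand between them on the other.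

Now the right side, `C[Si:6](C)(C)[O:3][C:9]c1ccoc1`. Si6 keeps its three methyl groups, and its fourth partner is now O3. O3 has two neighbours, Si6 and C9, and stands between them. C9 also has two neighbours, O3 and the furan ring carbon. It bears no hydrogen and no further group, and as drawn it is a carbene carbon. Neither side shows a formal charge on any atom.

So the trimethylsilyl group moves between two atoms that are bonded to each other, C9 and O3, and these two stay joined in the same step. Si6 has four bonds on each side of the arrow. The furan ring stands on C9 on both sides, right next to the reacting atoms, and none of its bonds appears among the three that change. No hydrogen moves anywhere in the step.

The question is then where, between these two structures, the saddle point stands.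

A bond's progress is the share made of its change in Wiberg bond order from end to end of the path; the energies, electronic, in the gas phase, at B3LYP-D3(BJ)/def2-SVP, count from the minimum at the reactant end of the path. 35.4 kcal/mol is the barrier, +28.0 kcal/mol the reaction energy. At the saddle point Si6-O3 measures 1.88 Å (bond order 0.41) and Si6-C9 measures 2.03 Å (bond order 0.50). On the mean the two forming and breaking bonds have come 50% of their way at the saddle point; the 50 steps of its class computed alike show a median of 56%, eight of ten between 50% and 62%: this step lies at the lower edge of that span, within a point of its end. Halved at the median of their reaction energies, +32.5 kcal/mol, these steps show a median of 51% at the saddle points of the less uphill half and of 58% in the other half: in this class the bonds have come less far at the saddle points of the less uphill steps; this step is of the less uphill half. Three classes, computed alike and ordered by their median reaction energies, each with that median and, behind it, the median of how far the bonds have come at its saddle points: a diimide reduction of an alkene, 231 steps: -71.4 kcal/mol, 21%; a 1,3-dipolar cycloaddition of an azide to an alkene, 470 steps: -20.4 kcal/mol, 35%; this step's class, 50 steps: +32.5 kcal/mol, 56%. Eight of ten or more of the steps of this step's class keep within 6 points of its median; allow for as much on a next step of the class; less far the less uphill that next step is.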